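On the left of `C/[N+:8]([CH2-:1])=[CH:4]/C#N.O=[N+]([O-])[CH:6]=[CH2:5]>>C[N:8]1[CH2:1][CH2:5][C@@H:6]([N+](=O)[O-])[C@H:4]1C#N` a cyano group stands on one reacting carbon and a nitro group on another. As drawn, from left to right, this step is a 1,3-dipolar cycloaddition of an azomethine ylide to an alkene. The ylide has three reacting atoms in a row: C1, N8 and C4. C1 is a methylene end with two hydrogens and the formal negative charge. N8, in the middle, carries a methyl group and the formal positive charge, and a double bond joins it to C4. C4 holds one hydrogen and the cyano group, and across that double bond the cyano group stands opposite the methyl group on N8. The alkene is nitroethene, with two reacting atoms. C5 is its bare methylene end, with two hydrogens and no other group. C6 holds one hydrogen and the nitro group, whose nitrogen is attached directly to C6. The nitro group is drawn with a positive nitrogen and a negative oxygen, and it stays unchanged from left to right, as does the cyano group. Each of the two molecules is neutral overall. The new bonds are C4-C6, between the two carbons that carry the cyano and nitro groups, and C1-C5, between the two methylene ends. C6-C5 drops to a single bond, as does C4-N8. C1-N8 is drawn as a single bond on both sides of the arrow. New in the product is a five-membered pyrrolidine ring of N8, C1, C5, C6 and C4, with no formal charge on N8. C4 now bears the cyano group and C6 the nitro group on neighbouring ring carbons, and both are drawn as stereocentres. On geometries from B3LYP-D3(BJ)/def2-SVP throughout: electronic energies in the gas phase, with barriers from the complex of the two partners. The path computed for this step runs through the exo saddle point. From the separated molecules this step's barrier at M06-2X/def2-TZVP reads -1.5 kcal/mol: the minus sign means that the saddle point lies below them; they first bind to a complex 3.5 kcal/mol below them, and from that complex the barriers here are counted. At M06-2X/def2-TZVP this step's barrier is 2.0 kcal/mol, at ωB97M-V/def2-TZVP 2.3 kcal/mol: a move by +0.3 kcal/mol. Its class, 308 steps computed alike, has a median of -0.3 kcal/mol for that change, with eight of ten from -0.6 kcal/mol to +0.2 kcal/mol: this step lies over the upper end of that span. The class's median move, -0.3 kcal/mol, is small: what counts on a next step of this class computed alike is the allowance: the barrier at M06-2X/def2-TZVP with the median added came within 0.5 kcal/mol of the barrier at ωB97M-V/def2-TZVP in eight of ten or more of these steps. For this step the sum did not come within the allowance: 1.7 kcal/mol, 0.6 kcal/mol from its barrier at ωB97M-V/def2-TZVP; with nothing added the two barriers lie 0.3 kcal/mol apart; this step is one of the 308 steps counted.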